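The bonds to be made in `CS[c:5]1o[cH:9][cH:8][cH:2]1.COC(OC)[CH:7]=[O:4]>>COC(OC)[C@H:7]1[C@H:9]2O[C@:5](SC)([CH:2]=[CH:8]2)[O:4]1` are C9-C7 and C5-O4. In the same step C7-O4, C9-C8 and C2-C5 each drop to a single bond, and C8-C2 rises to a double bond. The aldehyde `COC(C=O)OC` meets `CS[c:5]1[cH:2][cH:8][cH:9]o1` here, a five-membered ring with a methylthio group on C5. The other member of the pair brings the same aldehyde to `CO[c:5]1[cH:2][cH:8][cH:9]o1`, with a methoxy group in that position. The change therefore sits directly on an atom that gains a bond. C9, the other ring carbon that gains a bond, carries only hydrogen in both members.

Several matters are open. What does replacing the oxygen of the group with sulfur do to the barrier? Does the bond at the varied carbon alone respond, or the remote bond as well? How evenly do the two bonds change, and where does the step end?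

The barrier comes first, and it needs a convention. Unless the sentence names something else, read every energy as electronic energy at ωB97M-V/def2-TZVP on geometries from B3LYP-D3(BJ)/def2-SVP in the gas phase and every barrier as measured from the separated molecules. In the calculation, from the methoxy member to the methylthio member the barrier in electronic energy above the separated molecules at ωB97M-V/def2-TZVP//B3LYP-D3(BJ)/def2-SVP in the gas phase goes up by 5.4 kcal/mol, from 10.6 kcal/mol to 16.0 kcal/mol.

Each transition state can now be taken bond by bond. By bond order is meant the Wiberg bond order in the IAO basis, at B3LYP-D3(BJ)/def2-SVP. The bond that touches the varied group directly is C5-O4. In the computed structures, the share of its change in bond order that C5-O4 has made at the transition state of the methoxy member, 24%, is smaller than that at the transition state of the methylthio member, 31%. The bond made at the unsubstituted carbon is C9-C7. For this one, the share of its change in bond order that C9-C7 has made at the transition state of the methoxy member, 63%, is smaller than that at the transition state of the methylthio member, 70%.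

Which of the two new bonds has come further within each member? At the transition state of the methylthio member, C5-O4 is less advanced than C9-C7, and at the transition state of the methoxy member, C5-O4 is less advanced than C9-C7. Averaged over the pair of bonds, the mean share of their change in bond order that the two forming bonds have made at the transition state of the methylthio member, 51%, is larger than that at the transition state of the methoxy member, 44%. How evenly are the two changing? The synchronicity at the transition state of the methoxy member, 0.56, is smaller than that at the transition state of the methylthio member, 0.62. As for the place of the saddle point on the path, the transition state is central in both members.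

The products are `COC(OC)[C@@H:7]1[O:4][C@@:5]2(SC)[CH:2]=[CH:8][C@@H:9]1O2` and `COC(OC)[C@@H:7]1[O:4][C@@:5]2(OC)[CH:2]=[CH:8][C@@H:9]1O2`, in which C5 is bonded to two ring oxygens and to the varied group. For the whole step, the reaction energy in electronic energy between the separate, relaxed molecules of the two sides at ωB97M-V/def2-TZVP//B3LYP-D3(BJ)/def2-SVP in the gas phase for the methoxy member, -11.2 kcal/mol, is lower than that for the methylthio member, -4.7 kcal/mol.

Beside the pair of barriers already given stands a second pair: the barrier in electronic energy above the separated molecules at B3LYP-D3(BJ)/def2-SVP in the gas phase for the methylthio member, 12.7 kcal/mol, is higher than that for the methoxy member, 7.9 kcal/mol.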